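In `CC/[N:9]=[N+:1](\C)[N-:3]C(C)=O` an ethyl group sits on N9, a methyl group on N1 and an acetyl group on N3. The alkene partner is `C[CH:6]=[CH2:7]`, with a methyl group on C6 and none on C7. The reaction as drawn is `CC/[N:9]=[N+:1](\C)[N-:3]C(C)=O.C[CH:6]=[CH2:7]>>CC[N:9]1[N:1](C)[N:3](C(C)=O)[C@@H:6](C)[CH2:7]1`. Two bonds form, N9-C7 and N3-C6, while N9-N1 and C7-C6 drop to single bonds. The product is a five-membered ring. The other member starts from `CC(=O)[N-:3]/[N+:1](C)=[N:9]/C(F)(F)F`, with the same methyl group on N1 and the same acetyl group on N3. It has a trifluoromethyl group in place of the ethyl group. The change sits on N9, an atom that gets a new bond to C7.

The forecaster reasoned that the ethyl group would be weakly donating and would keep the empty orbital of the nitrogen chain high. A trifluoromethyl group on N9 was thought to pull electron density through the sigma framework and to lower that orbital. The forecaster expected N9 then to be a better acceptor for C7. Weaker delocalization along the nitrogen chain should also leave that dipole less stabilized and readier to bend toward the geometry of the transition state. The forecaster concluded that the trifluoromethyl member would have the lower barrier and would lie below the other by a definite gap.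

What follows is electronic energy at ωB97M-V/def2-TZVP on geometries from B3LYP-D3(BJ)/def2-SVP in the gas phase wherever nothing else is named, with each barrier counted from the separated molecules. The blind forecast that the trifluoromethyl member would have the lower barrier does not hold: the barrier in electronic energy above the separated molecules at ωB97M-V/def2-TZVP//B3LYP-D3(BJ)/def2-SVP in the gas phase for the trifluoromethyl member, 15.7 kcal/mol, is higher than that for the ethyl member, 13.6 kcal/mol. As for the size of the gap, the blind forecast of 3.0 kcal/mol for the gap by which the trifluoromethyl member would lie below the other, both barriers taken in electronic energy above the separated molecules at ωB97M-V/def2-TZVP//B3LYP-D3(BJ)/def2-SVP in the gas phase, came out 5.1 kcal/mol too large. Put directly, the barrier in electronic energy above the separated molecules at ωB97M-V/def2-TZVP//B3LYP-D3(BJ)/def2-SVP in the gas phase of the ethyl member lies 2.1 kcal/mol below that of the trifluoromethyl member.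

The path in both members is the exo one, and the reacting atoms form a ring of five atoms at the transition state. Bond orders are Wiberg bond orders in the IAO basis and charges are IAO charges, at B3LYP-D3(BJ)/def2-SVP. The transition state is early in both members. The group that was changed stands on N9. The bond to ask about next is N9-C7. The two members are about the same in the N9-C7 distance and the charge on C6, all at the transition state. The other new bond joins N3 to C6, at the far end of the nitrogen chain. There, N3-C6 at the transition state of the ethyl member, 2.28 Å, is shorter than that bond at the transition state of the trifluoromethyl member, 2.32 Å. Inside the trifluoromethyl member, N3-C6 at the transition state of the trifluoromethyl member, 2.32 Å, is longer than N9-C7, 2.07 Å. Inside the ethyl member, N3-C6 at the transition state of the ethyl member, 2.28 Å, is longer than N9-C7, 2.07 Å.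

The charges on the reacting atoms come next, beginning with the nitrogen that carries the changed group. On that atom, the charge on N9 at the transition state of the trifluoromethyl member, -0.26 e, is more negative than that at the transition state of the ethyl member, -0.21 e. At the acetyl-bearing nitrogen, the charge on N3 at the transition state of the trifluoromethyl member, -0.25 e, is more positive than that at the transition state of the ethyl member, -0.28 e. At the alkene end, the charge on C7 at the transition state of the ethyl member, -0.27 e, is more negative than that at the transition state of the trifluoromethyl member, -0.24 e.

Both reactions end in the ring, `CCN1C[C@H](C)N(C(C)=O)N1C` for the ethyl member and `CC(=O)N1[C@@H](C)CN(C(F)(F)F)N1C` for the trifluoromethyl member. For these two closed rings, the reaction energy in electronic energy between the separate, relaxed molecules of the two sides at ωB97M-V/def2-TZVP//B3LYP-D3(BJ)/def2-SVP in the gas phase for the ethyl member, -51.7 kcal/mol, is lower than that for the trifluoromethyl member, -47.4 kcal/mol. Finally, the barrier in electronic energy above the separated molecules at B3LYP-D3(BJ)/def2-SVP in the gas phase for the trifluoromethyl member, 7.9 kcal/mol, is higher than that for the ethyl member, 6.8 kcal/mol.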